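`CO[B:8](OC)[CH2:3]/[CH:1]=[CH:6]/C.FC[CH:7]=[O:5]`

A ring of six atoms carries the bond changes of this step, running from B8 through C3, C1, C6, C7 and O5 back to B8 in the reaction `CO[B:8](OC)[CH2:3]/[CH:1]=[CH:6]/C.FC[CH:7]=[O:5]>>CO[B:8](OC)[O:5][C@@H:7](CF)[C@H:6](C)[CH:1]=[CH2:3]`. One partner is a boronic ester: B8 bears two methoxy groups and the methylene carbon C3, C3 is joined to C1, and C1 is double-bonded to C6, which bears a methyl group. The other partner is fluoroacetaldehyde, in which the carbonyl carbon C7 bears a hydrogen atom and a fluoromethyl group and is double-bonded to O5. At one side of the ring, the C6-C7 bond forms between the methyl-bearing alkene carbon and the carbonyl carbon, and O5-C7 drops to a single bond. At the other side, B8-O5 forms and C3-B8 breaks, moving boron from carbon to oxygen. Between these sites, C6-C1 drops to a single bond and C1-C3 rises to a double bond. The product has three oxygen atoms on B8, a terminal vinyl group on C6, and adjacent stereocentres at C6 and C7. For this reaction's class there is a card (the numbers of one class's reactions, counted together), made from 37 reactions that we computed ourselves; as drawn, each is an allylboration of an aldehyde; they all pair 2-allyl-1,3,2-dioxaborolane with an aliphatic aldehyde, or a dimethyl allylic boronate with an aliphatic aldehyde or oxazole-2-carbaldehyde; for each the path counted is the one that passes through a boat-shaped saddle point. Measured from the separated molecules, every barrier here is an electronic energy at ωB97M-V/def2-TZVP//B3LYP-D3(BJ)/def2-SVP in the gas phase. 11.7 kcal/mol is the card's median barrier, and 9.1 kcal/mol to 14.3 kcal/mol holds eight of ten of its barriers. As an estimate for a member left out, the median of the others has a mean absolute error of 1.8 kcal/mol; for 62% of the members it lies within two kcal/mol. This reaction's own estimate, made without it, is 11.7 kcal/mol. This reaction's barrier from the calculation itself is 11.5 kcal/mol. Against the card's middle eight tenths this barrier lies inside the span. At 0.2 kcal/mol too high, the estimate's miss is smaller than the card's mean error of 1.8 kcal/mol. At the saddle point, C6-C7: between 2.22 Å and 2.38 Å in eight of ten of the card's reactions, 2.27 Å by the card's estimate, 2.28 Å in the calculation; B8-O5: between 1.52 Å and 1.62 Å in eight of ten of the card's reactions, 1.56 Å by the card's estimate, 1.59 Å in the calculation; C3-B8: between 1.72 Å and 1.81 Å in eight of ten of the card's reactions, 1.77 Å by the card's estimate, 1.76 Å in the calculation.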